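Start with what sits around the reacting atoms of `[O:8]=[C:3]1[CH2:4][CH:7]=[C:9](c2cc(F)cc(F)c2)[CH2:2]1`, and keep the drawing in front of you. The ring has five atoms: C3, C2, C9, C7 and C4. C3 is the carbonyl carbon and carries O8. It is flanked by two methylene groups, C2 and C4. C2 links C3 to C9, and C9 carries the difluorophenyl group. C4 links C3 to C7, and C7 carries one hydrogen. C7 and C9 share the double bond of the ring. Neither fluorine stands on a reacting atom. So the two neighbours of C3 look alike, while the atoms behind them differ.

What has to happen? Two bonds break: C4-C3 and C2-C3. C3 departs with O8 as carbon monoxide, `[C-]#[O+]`, and the four remaining ring carbons open into the diene `[CH2:4]=[CH:7][C:9](=[CH2:2])c1cc(F)cc(F)c1`. C4-C7 rises to a double bond and C9-C2 rises to a double bond, while C7-C9 drops to a single bond.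

What would you expect from these structures alone? The forecaster reasoned that the carbonyl carbon should slide away from the ring through a single transition state, with no intermediate and no second stage. It reasoned that two carbon-carbon bonds must be loosened before the diene conjugation and the carbon-oxygen triple bond pay back, and it guessed a figure for the barrier from that balance. The forecaster argued, mistakenly, that electron density developing at C2 should spread through C9 into the difluorophenyl ring; C9 is the middle carbon of an allyl unit, so such density would spread to C7, not into that ring. From that mistaken premise it reasoned that C4-C3 should benefit less from its neighbour C7 (probably the wrong way round, since density at C4 can reach the aryl ring through the C7-C9 double bond). The forecaster therefore expected C2-C3 to lengthen ahead of C4-C3. It also thought that aryl conjugation in the diene should pull the transition state toward the middle of the path.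

Now walk along the path, with your eye on C3 and its two neighbours. Unless something else is named, an energy here is an electronic energy at B3LYP-D3(BJ)/def2-SVP in the gas phase, and a barrier is counted from the minimum at the reactant end of the path. By bond order is meant the Wiberg bond order in the IAO basis, by charge the IAO charge. Begin with the two bonds to C3 at the near end of the stretch: 2% into the stretch of the path in which the bonds change, the electronic energy at B3LYP-D3(BJ)/def2-SVP in the gas phase stands at 17.6 kcal/mol above the minimum at the reactant end of the path; C4-C3 is 1.63 Å long (bond order 0.89), C2-C3 is 1.58 Å long (0.92).

Where is the top of the climb? The transition state lies at 52% of the stretch of the path in which the bonds change. The blind forecast that the transition state would be central holds: judged by how far the bond changes have come, the transition state is central.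

How high is that top? The climb comes out as a barrier in electronic energy above the minimum at the reactant end of the path at B3LYP-D3(BJ)/def2-SVP in the gas phase that comes to 54.4 kcal/mol. Beside it stands a barrier in electronic energy above the minimum at the reactant end of the path at ωB97M-V/def2-TZVP//B3LYP-D3(BJ)/def2-SVP in the gas phase that comes to 56.1 kcal/mol. On the height of the climb, the blind forecast of 52.0 kcal/mol for the barrier in electronic energy above the minimum at the reactant end of the path at B3LYP-D3(BJ)/def2-SVP in the gas phase was 2.4 kcal/mol too low.

Do the two breaking bonds go together, or one after the other? Look at where each of them reaches the middle of its change. C4-C3 reaches half of its change at 44% of the stretch of the path in which the bonds change, and C2-C3 reaches half of its change at 49% of that stretch. The blind forecast that C2-C3 would change before C4-C3 along the path stays open: the calculation does not settle it.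

And what does the profile look like as a whole, from one end to the other? The forecast that the path would run in one stage holds: the path has a single stage.

Last, return to the two bonds to C3 at the far end of the stretch, where carbon monoxide and the diene are the species to look for: 99% into the stretch of the path in which the bonds change, the electronic energy at B3LYP-D3(BJ)/def2-SVP in the gas phase stands at 38.4 kcal/mol above the minimum at the reactant end of the path; C4-C3 is 2.73 Å long (bond order 0.05), C2-C3 is 2.63 Å long (0.06).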